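`[N-:2]=[N+:1]=[O:8].C1CC1[CH:6]=[CH2:3]>>C1CC1[C@@H:6]1[O:8][N:1]=[N:2][CH2:3]1`

`[N-:2]=[N+:1]=[O:8].C=CC[CH:6]=[CH2:3]>>C=CC[C@@H:6]1[O:8][N:1]=[N:2][CH2:3]1`

The two reactions shown share their class: either one, taken from left to right as drawn, is a 1,3-dipolar cycloaddition of nitrous oxide to an alkene.

In both the cyclopropyl member and the allyl member, the left-hand side holds nitrous oxide, its atoms in the chain N2, N1, O8, beside an alkene whose double bond joins C6 to the terminal methylene carbon C3. The right-hand side of each is one molecule with a five-membered ring of O8, N1, N2, C3 and C6. That ring has two new bonds, O8-C6 and N2-C3. O8-N1 drops to a single bond, and C6-C3 drops to a single bond. The one group that is changed stands on C6, an atom whose bonds change: a three-membered carbon ring in the cyclopropyl member, an allyl group in the allyl member. On the left-hand side C6 is an alkene carbon that bears this group; on the right-hand side C6 is a ring carbon that bears it.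

Which member has the lower, that is the more negative, reaction energy is said only for differences above 1.0 kcal/mol; the four numbers rest on the structures optimised at B3LYP-D3(BJ)/def2-SVP; both reaction energies are defined alike: the difference between the separate, relaxed molecules of the two sides, with the left-hand side subtracted; the four reaction energies are electronic energies, computed for the gas phase.

At B3LYP/def2-SVP the cyclopropyl member shows a reaction energy of -4.1 kcal/mol, the allyl member one of -5.7 kcal/mol; the difference comes to 1.6 kcal/mol, and the lower value belongs to the allyl member.

The cyclopropyl member has a reaction energy of -8.5 kcal/mol at B3LYP-D3(BJ)/def2-SVP, the allyl member one of -10.4 kcal/mol; the allyl member's reaction energy is the lower of the two, by 1.9 kcal/mol.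

The allyl member's reaction energy less the cyclopropyl member's equals the energy of an exchange on paper, in which the allyl member's reaction runs forwards and the cyclopropyl member's backwards.

The step from B3LYP/def2-SVP to B3LYP-D3(BJ)/def2-SVP changes the reaction energy of the cyclopropyl member by -4.4 kcal/mol and that of the allyl member by -4.7 kcal/mol; with its sign, the difference is -1.6 kcal/mol before and -1.9 kcal/mol after the change, 0.3 kcal/mol apart.

For 107 pairs from 124 reactions of the class, one reaction energy shifts by 5.0 kcal/mol and a pair's difference by 0.5 kcal/mol (median sizes); in eight pairs out of ten the difference changes by 0.8 kcal/mol at most; of 79 pairs with a lower member at B3LYP/def2-SVP, that member is still the lower at B3LYP-D3(BJ)/def2-SVP in 71, the other one in none, and the call is too close in 8; this pair was itself counted.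

If a further pair from the class is to be judged, the difference at B3LYP/def2-SVP serves as the estimate at B3LYP-D3(BJ)/def2-SVP, to within 0.8 kcal/mol eight times out of ten; the lower member stays the lower in 71 of 79 pairs that can be ranked; single reaction energies are shifted at least twice as much, 5.0 kcal/mol against 0.5 kcal/mol in the median; the accuracy of either level is not what these counts test.

This pair's own difference changes by 0.3 kcal/mol between the two settings, within the rule's 0.8 kcal/mol; the ranking is the same both times: the allyl member lies lower at B3LYP/def2-SVP and at B3LYP-D3(BJ)/def2-SVP.

How often such an estimate holds was counted on some computed cases of the class; for further cases it may hold less often.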